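I start with the drawing. The reactant is `O=[C:7]1[CH:4]=CC[NH:9]1`, a five-membered ring. C7 is the carbonyl carbon. It carries the oxygen outside the ring and is joined to N9 on one side and to C4 on the other. N9 bears H9 and a methylene group. C4 is an alkene carbon, doubly bonded to the next ring carbon. The product is `O=[C:7]=[N:9]CC=[CH2:4]`, an open chain with an isocyanate group at one end and a vinyl end at the other.

Now the bonds. N9-H9 breaks. C4-H9 forms. C7-C4 breaks, and that opens the ring. C7-N9 rises to a double bond. The reacting atoms H9, N9, C7 and C4 make a ring of four atoms at the transition state.

What would one expect from this alone? The forecaster reasoned that a hydrogen transfer across so tight an array, tied to the cleavage of a carbon-carbon bond, should cost a high barrier. It reasoned that nothing in the molecule would help the transfer. The forecaster thought that the bonds given up would outweigh what the product gains, so the transition state should resemble the product side and lie late. The forecaster pictured the hydrogen leaving N9 before it settles on C4. It also thought that the heavy-atom cleavage would go ahead and the hydrogen transfer would finish afterward, so the path should run in two stages.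

I commit to conventions before I take any value. For the energies, barriers are counted from the minimum at the reactant end of the path; unless something else is named they are given in electronic energy, in the gas phase, at B3LYP-D3(BJ)/def2-SVP. For the bonding, the charges are IAO charges and the bond orders are of Wiberg's kind, in the IAO basis.

I walk the path from the reactant end. I watch where H9 stands between N9 and C4, and how the ring bond to the carbonyl carbon looks. In the calculation, at 2% of the stretch of the path in which the bonds change the electronic energy at B3LYP-D3(BJ)/def2-SVP in the gas phase is 46.5 kcal/mol above the minimum at the reactant end of the path, with C4-H9 at 2.02 Å (bond order 0.01), N9-H9 at 1.07 Å (0.80), C7-C4 at 1.60 Å (0.92).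

Next question: where is the top? The transition state lies at 30% of the stretch of the path in which the bonds change. On its character, the blind forecast that the transition state would be late does not hold: judged by how far the bond changes have come, the transition state is central.

How high is it? The climb comes out as a barrier of 92.3 kcal/mol in electronic energy above the minimum at the reactant end of the path at B3LYP-D3(BJ)/def2-SVP in the gas phase. The second level, on the same geometry, gives a barrier of 91.1 kcal/mol in electronic energy above the minimum at the reactant end of the path at ωB97M-V/def2-TZVP//B3LYP-D3(BJ)/def2-SVP in the gas phase. Set against that height, the blind forecast of 62.0 kcal/mol for the barrier in electronic energy above the minimum at the reactant end of the path at B3LYP-D3(BJ)/def2-SVP in the gas phase lies 30.3 kcal/mol under the calculated value.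

Now the sequence. I take the hydrogen and the ring bond as a pair. Along the path C7-C4 lags behind N9-H9. The new bond to hydrogen gets the same question, and along the path C4-H9 changes before C7-C4. So the forecast that the heavy-atom cleavage would go ahead of the hydrogen transfer does not hold. For the two bonds to H9 themselves, the blind forecast that N9-H9 would change before C4-H9 along the path stays open: the calculation does not settle it.

Does the path show separate parts? The forecast that the path would run in two stages does not hold: the path runs in one stage.

One more stop, near the product end. I look at whether H9 has settled on C4 and at the gap between C7 and C4. Computed there, at 97% of the stretch of the path in which the bonds change the electronic energy at B3LYP-D3(BJ)/def2-SVP in the gas phase is 43.8 kcal/mol above the minimum at the reactant end of the path, with C4-H9 at 1.08 Å (bond order 0.90), N9-H9 at 2.33 Å (0.01), C7-C4 at 2.16 Å (0.11).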